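`C[O:5][C:3][O:8]C.O=C1OCC[C:6]1=[CH2:2]`

Read as drawn, the case is compact. The divalent carbon C3 carries two methoxy groups, bound through O5 and O8, and nothing else. Its partner is a lactone with an exocyclic methylene: C6 sits in the ring next to the carbonyl carbon, and the terminal carbon C2 is joined to C6 by the double bond. The reaction reads `C[O:5][C:3][O:8]C.O=C1OCC[C:6]1=[CH2:2]>>C[O:5][C@:3]1([O:8]C)[CH2:2][C@:6]12CCOC2=O`. As drawn, from left to right, this step is an addition of a singlet carbene to an alkene (cyclopropanation). Two bonds form, C3-C2 and C3-C6, and C2-C6 drops to a single bond.

From these structures the forecaster reasoned that the oxygen lone pairs would make C3 strongly nucleophilic and that the ester carbonyl would make C2 the electrophilic end of the double bond. The forecaster concluded that such a pairing would avoid a synchronous approach over the middle of the double bond. The filled orbital of C3 was expected to reach for C2 in a conjugate-addition fashion, with C3-C2 developing ahead of C3-C6. C3-C6 should close only behind the transition state, which would make attack and ring closure two stages through one saddle point. The forecaster judged that a strong nucleophile meeting a strong electrophile would bring the transition state early. The methoxy groups should lower the barrier by stabilizing positive character at C3, while the partial release of their lone pairs from C3 should cost something.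

What follows is electronic energy at B3LYP-D3(BJ)/def2-SVP in the gas phase wherever nothing else is named, with each barrier counted from the complex of the two partners. The bond orders are of Wiberg's kind, in the IAO basis.

Take C3 and the two carbons it binds, C2 and C6. 25% into the stretch of the path in which the bonds change, the electronic energy at B3LYP-D3(BJ)/def2-SVP in the gas phase stands at 6.7 kcal/mol above the complex of the two partners; C3-C2 is 2.27 Å long (bond order 0.24), C3-C6 is 2.82 Å long (0.12).

Where does the transition state lie? The transition state lies at 35% of the stretch of the path in which the bonds change. The blind forecast that the transition state would be early holds: judged by how far the bond changes have come at the transition state, 32% on average (under 40% early, over 60% late), the transition state is early; the per cent of the stretch says where it lies on the way, which is another measure.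

For the climb to this saddle point, the calculation yields a barrier of 13.2 kcal/mol in electronic energy above the complex of the two partners at ωB97M-V/def2-TZVP//B3LYP-D3(BJ)/def2-SVP in the gas phase. Beside that figure stands a barrier of 7.6 kcal/mol in electronic energy above the complex of the two partners at B3LYP-D3(BJ)/def2-SVP in the gas phase. The blind forecast of 10.0 kcal/mol for the barrier in electronic energy above the complex of the two partners at B3LYP-D3(BJ)/def2-SVP in the gas phase was 2.4 kcal/mol too high.

Do C3-C2 and C3-C6 change together or one after the other? The blind forecast that C3-C2 would change before C3-C6 along the path holds: along the path C3-C6 lags behind C3-C2. C3-C2 reaches half of its change at 39% of the stretch of the path in which the bonds change; C3-C6 reaches half of its change at 79% of that stretch. For the profile as a whole, the blind forecast that the path would run in two stages holds: the path runs in two stages through a single transition state, with no minimum between them.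

The bond to look at next is C3-C6. 98% into the stretch of the path in which the bonds change, the electronic energy at B3LYP-D3(BJ)/def2-SVP in the gas phase stands at 21.6 kcal/mol below the complex of the two partners; C3-C2 is 1.47 Å long (bond order 0.99), C3-C6 is 1.68 Å long (0.74). The point at 98% of that stretch is not the path's end: its energy stands 9.0 kcal/mol above the minimum at the product end of the path. The calculation gives a reaction energy of -30.6 kcal/mol in electronic energy between the minima at the two ends of the path at B3LYP-D3(BJ)/def2-SVP in the gas phase.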